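Look first at what sits on and next to the reacting atoms in this reaction: `O=[C:4]([CH:9]=[N+:1]=[N-:3])[CH2:7]Cc1ccc(Cl)cc1>>[N:3]#[N:1].O=[C:4]=[CH:9][CH2:7]Cc1ccc(Cl)cc1`. As drawn, from left to right, this step is a Wolff rearrangement.

What is the reactant `[N-:3]=[N+:1]=[CH:9][C:4](=O)[CH2:7]Cc1ccc(Cl)cc1`? It is a ketone with a diazo group on one side of its carbonyl. Start at C4, the carbonyl carbon: it bears the oxygen, and its two carbon neighbours are C9 and C7. What does C9 carry? It carries one hydrogen and the diazo group, in which N1 is the inner nitrogen with a formal positive charge and N3 the terminal nitrogen with a formal negative charge. And C7? It is a methylene carbon with two hydrogens, joined to a second methylene, and that second methylene carries a six-membered benzene ring with a chlorine para to the chain. No bond of that ring, of the chlorine or of the second methylene stands among the changes.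

Which bonds do change? Two bonds break: C9-N1 and C7-C4. One bond forms: C7-C9. So C7 exchanges C4 for C9 as its partner. C4-C9 rises to a double bond, and N1-N3 rises to a triple bond.

What leaves? N1 and N3 leave as dinitrogen, `N#N`, with no formal charge on either atom. What remains is the ketene `O=[C:4]=[CH:9][CH2:7]Cc1ccc(Cl)cc1`. New in it are the C4-C9 double bond and the C7-C9 single bond: C4 now bears the oxygen and C9, and C9 now bears its hydrogen, C4 and C7.

Both barriers count from the reactant at its lowest located minimum, at B3LYP-D3(BJ)/def2-SVP in the gas phase, with geometries and harmonic frequencies of that level; in this class one molecule passes through the saddle point. Vibrations keep half a quantum each even at absolute zero: the zero-point energy; its change on the way to the saddle point goes into the barrier. 43.4 kcal/mol in electronic energy, 39.7 kcal/mol with zero-point energy: a correction of -3.7 kcal/mol. Four in five of 104 counted reactions of the class show a correction from -3.9 kcal/mol to -3.3 kcal/mol, median -3.6 kcal/mol. A margin of 0.3 kcal/mol around the electronic barrier less 3.6 kcal/mol took in at least four in five of these reactions: keep it for a further reaction. Here: 43.4 kcal/mol less 3.6 kcal/mol leaves 39.8 kcal/mol, against 39.7 kcal/mol computed: 0.1 kcal/mol apart, inside the margin. On the same geometries the more reliable ωB97M-V/def2-TZVP gives this step an electronic barrier of 32.9 kcal/mol.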